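Question: how far along its path does the saddle point of this step lie, how does that position go with the reaction energy, and does this step go with its class?

At the reactant end of the path, before any bond has started to change, the step stands as `Brc1ccc([C:5]2=[CH:11][C@H:1]3[CH:6]=[CH:10][C@@H:9]2[CH2:3][CH2:4]3)cc1>>Brc1ccc(-[c:5]2[cH:11][cH:1][cH:6][cH:10][cH:9]2)cc1.[CH2:3]=[CH2:4]`. The step drawn here, read from left to right, is a retro-Diels-Alder loss of an alkene from a bicyclooctadiene to an arene.

The reactant is a bicyclic hydrocarbon with one aryl substituent. C1 and C9 are its two bridgeheads, each carrying one hydrogen, and three bridges of two carbons each span them. One bridge is the saturated pair of methylene carbons C3 and C4, joined by a single bond, with C3 bonded to C9 and C4 bonded to C1. A second bridge is the alkene C10-C6, with C6 on C1, C10 on C9 and one hydrogen on each. The third bridge is the alkene C11-C5, with C11 on C1 and C5 on C9.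

C11 carries one hydrogen. C5 carries the one substituent of the skeleton, a para-bromophenyl group. The aryl group therefore sits on an alkene carbon directly next to the bridgehead C9. The neighbours of the bridgehead C1 are C11, C6 and C4, and these carry hydrogens and no other group. The bromine stands on the phenyl ring, para to the bond that joins that ring to C5.

Two bonds break: C1-C4 and C9-C3. No new bond forms between atoms that are apart in the reactant. C3-C4 rises to a double bond, and its two methylene carbons leave as ethene. The atoms C5, C11, C1, C6, C10 and C9 stay linked in their ring and become the ring of the arene. In that ring, C1-C11, C1-C6, C5-C9 and C9-C10, drawn single in the reactant, gain double-bond character. C11-C5 and C10-C6, drawn double in the reactant, become ring bonds of the arene. C5 keeps its bond to the bromophenyl group, so the second product is a biaryl, para-bromobiphenyl, in which every carbon of the new ring except C5 carries one hydrogen.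

What remains to ask of the path is how far C1-C4 and C9-C3 have come at the saddle point.

Energies are electronic, at B3LYP-D3(BJ)/def2-SVP in the gas phase, counted from the minimum at the reactant end of the path; how far a bond has come means the share made of its change in Wiberg bond order between the path's two ends. This step's barrier is 29.3 kcal/mol and its reaction energy -5.2 kcal/mol. The saddle point has C1-C4 at 2.11 Å (bond order 0.47) and C9-C3 at 2.09 Å (bond order 0.49). There the two breaking bonds have come 50% of their way on the mean; in its class, 43 steps computed alike, the median is 50% and eight of ten lie between 49% and 50%: this step lies at the upper edge of that span, within a point of its end. Cut in two at their median reaction energy, -10.3 kcal/mol, these steps stand so: the more downhill half has its saddle points at a median of 49%, the other half at 50%: within a point of each other: in this class the two halves do not part; this step is of the less downhill half. Taken class by class, 87 classes computed alike: the classes' saddle points lie at a median of 27% in the third with the most downhill median reaction energies (-107.9 kcal/mol to -31.5 kcal/mol), 39% in the middle third, 51% in the third at the uphill end (-9.5 kcal/mol to +39.7 kcal/mol); this step's class, at -10.3 kcal/mol, belongs to the middle third; for related steps textbooks know this direction, the more downhill the earlier the saddle point, as the Hammond postulate. Within one point of the median of this step's class: there lie eight of ten or more of its steps, and so much a next step of the class has to allow for.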